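The question: in the step `[CH:3]#[N+:6][S-:7].CC(C)OC(=O)[CH:4]=[CH2:1]>>CC(C)OC(=O)[C@H:4]1[CH:3]=[N:6][S:7][CH2:1]1`, which bonds change between which atoms, what barrier does the calculation give, and where does the step stand among its like?

Two bonds form, C3-C4 and S7-C1. C3-N6 drops to a double bond and C4-C1 drops to a single bond; the atoms of both stay joined. The step drawn here, read from left to right, is a 1,3-dipolar cycloaddition of a nitrile sulfide to an alkene.

The nitrile sulfide `[CH:3]#[N+:6][S-:7]` is an open chain of three heavy atoms, C3, N6 and S7. C3 carries one hydrogen and is triply bonded to N6. N6 bears a formal positive charge. S7 is bonded to N6 alone and bears a formal negative charge. C3 and S7 are the two ends of the chain, and each of them takes one of the new bonds.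

The partner `[CH2:1]=[CH:4]C(=O)OC(C)C` is isopropyl acrylate, and its carbon-carbon double bond joins C4 and C1. C1 is the methylene end, with two hydrogens and no other substituent. C4 carries one hydrogen and the ester group, whose carbonyl carbon is bonded directly to C4 and whose single-bonded oxygen holds the isopropyl group. The ends are paired in one way as drawn: C3 goes to the ester-bearing C4, and S7 goes to the methylene carbon C1.

The product `CC(C)OC(=O)[C@H:4]1[CH:3]=[N:6][S:7][CH2:1]1` has a new ring of five atoms, made up of C3, N6, S7, C1 and C4. Neither formal charge remains in it. C3 keeps its hydrogen, S7 now has two single bonds, and C4, a stereocentre as drawn, bears the ester group and one hydrogen.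

Geometries from B3LYP-D3(BJ)/def2-SVP; on them electronic energies in the gas phase, barriers from the complex of the two partners. Counted from the separated molecules this step's barrier at M06-2X/def2-TZVP is 5.7 kcal/mol: the two first bind to a complex 5.6 kcal/mol below them, and it is from that complex that the climb to the saddle point starts; so the barriers here count from it. This step's barrier is 11.3 kcal/mol at M06-2X/def2-TZVP and 10.6 kcal/mol at ωB97M-V/def2-TZVP: it moves by -0.7 kcal/mol. Eight of ten of the 667 steps of its class computed alike show a move between -1.5 kcal/mol and -0.3 kcal/mol, with a median of -0.9 kcal/mol: this step lies inside that span. What to allow for on a next step of this class computed alike: 0.6 kcal/mol around the barrier at M06-2X/def2-TZVP with the class's median added, as in eight of ten or more of these steps. This step's own sum, 10.4 kcal/mol, misses its barrier at ωB97M-V/def2-TZVP by 0.2 kcal/mol: within the allowance; without the median added the miss is 0.7 kcal/mol; this step is itself among the 667 steps counted.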